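Two bonds matter in `CC(C)[C:2]([C:4]1=[C:7]([CH3:1])CCC1)=[O:9]>>CC(C)/[C:2](=[C:4]1\CCC[C:7]1=[CH2:1])[OH:9]`: H1-O9 has to form and H1-C1 has to break. As drawn, from left to right, this step is a [1,5] sigmatropic shift of hydrogen from a methyl group, cis to the carbonyl group, to the oxygen of an enone or enal, giving a dienol.

Now I read the chain between those two atoms. C1 is the methyl carbon on C7. C7 is double-bonded to C4, and both belong to a five-membered ring. C4 carries C2. C2 is the carbonyl carbon, with O9 on it and an isopropyl group beside it. H1 starts on C1 and ends on O9. I walk the drawn bonds along that chain. C1-C7 rises to a double bond. C7-C4 drops to a single bond. C4-C2 rises to a double bond. C2-O9 drops to a single bond.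

That is the bookkeeping of the bonds. Next I fix where the structures come from. The saddle point and the minima on both sides were optimised at B3LYP-D3(BJ)/def2-SVP. Every other level here is a single point on those structures. The level is B3LYP-D3(BJ)/def2-SVP in the gas phase, the energies are given in electronic energy and a barrier is counted from the reactant at its lowest located minimum, unless something else is named.

Two questions are open. How far does the barrier differ from level to level? And how high does it stand at each one?

I take the shifts before the barriers. I start with B3LYP/6-31G(d). From B3LYP-D3(BJ)/def2-SVP to B3LYP/6-31G(d)//B3LYP-D3(BJ)/def2-SVP the barrier, counted from the reactant at its lowest located minimum, rises by 4.3 kcal/mol; both barriers are in electronic energy in the gas phase. Next comes the level with the other functional name and the other basis set, ωB97X-D/def2-TZVP. From B3LYP-D3(BJ)/def2-SVP to ωB97X-D/def2-TZVP//B3LYP-D3(BJ)/def2-SVP the barrier, counted from the reactant at its lowest located minimum, rises by 3.4 kcal/mol; both barriers are in electronic energy in the gas phase.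

Those are differences. Now I want the barriers themselves, with the geometry's own level at the head and the same order of levels behind it. One set of structures, the saddle point and the minima on both sides as optimised at B3LYP-D3(BJ)/def2-SVP, gives a barrier in electronic energy above the reactant at its lowest located minimum in the gas phase of 29.2 kcal/mol at B3LYP-D3(BJ)/def2-SVP, 33.5 kcal/mol at B3LYP/6-31G(d) and 32.6 kcal/mol at ωB97X-D/def2-TZVP.

Now the reaction energies, in that same order of levels. The calculation gives a 13.4 kcal/mol reaction energy at B3LYP-D3(BJ)/def2-SVP in the gas phase, in electronic energy, between the reactant and the product, each at its lowest located minimum. The next single point comes out as an 18.1 kcal/mol reaction energy at B3LYP/6-31G(d)//B3LYP-D3(BJ)/def2-SVP in the gas phase, in electronic energy, between the reactant and the product, each at its lowest located minimum. The remaining one comes out as a 14.1 kcal/mol reaction energy at ωB97X-D/def2-TZVP//B3LYP-D3(BJ)/def2-SVP in the gas phase, in electronic energy, between the reactant and the product, each at its lowest located minimum.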